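Question: how does `C=CNN` close to the three-membered ring `N[N@@H+]1[CH-]C1`, where on the path does the transition state lie, and how high is the barrier?

Start from the drawn structures, `N[NH:1][CH:2]=[CH2:5]>>N[N@H+:1]1[CH2:5][CH-:2]1`. N1 carries one hydrogen and an amino group, and it is bonded to C2. C2 is a vinylic carbon with one hydrogen, joined by a double bond to the terminal methylene carbon C5. In the product N1 is bonded to C2, to C5, to its hydrogen and to the amino nitrogen, so it is drawn with a positive formal charge. C2 keeps its single hydrogen and is drawn with a negative formal charge. N1-C5 forms. C2-C5 drops to a single bond. Nothing breaks, and N1, C2 and C5 make up the ring of three atoms at the transition state.

From the structures alone, the forecaster reasoned that the lone pair on N1 adds to C5 while the pi electrons collect on C2. It thought that the reactant would have to give up the conjugation between this lone pair and the double bond. The forecaster argued that the cost of the small ring and of the separated charges should build up progressively as N1 and C5 come closer, with no solvent to help either charge. The transition state was therefore expected to look like the product, and the barrier was expected to lie only slightly above a strongly unfavourable reaction energy. The forecaster reasoned that one bond forms with no intermediate and that the charges would develop along with it, so the path should run through its transition state without a separate phase.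

Now to the path itself, for which two conventions are needed. For the energies, unless something else is named, an energy here is an electronic energy at B3LYP-D3(BJ)/def2-SVP in the gas phase, and a barrier is counted from the minimum at the reactant end of the path. For the bonds, the bond orders are of Wiberg's kind, in the IAO basis.

The thing to look at near the reactant end is the distance between N1 and C5: at 8% of the stretch of the path in which the bonds change the electronic energy at B3LYP-D3(BJ)/def2-SVP in the gas phase is 57.0 kcal/mol above the minimum at the reactant end of the path, with N1-C5 at 2.02 Å (bond order 0.22). Next, look at the same pair of atoms at the top of the profile: at 56% of that stretch the energy is 77.5 kcal/mol, with N1-C5 at 1.78 Å (bond order 0.62). On the location of the saddle point, the blind forecast that the transition state would be late holds: judged by how far the bond changes have come, the transition state is late. The forecast that the path would run in one stage holds: along the path the bonds change in one stage.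

What remains is the height. The calculation finds a barrier in electronic energy above the minimum at the reactant end of the path at B3LYP-D3(BJ)/def2-SVP in the gas phase that comes to 77.5 kcal/mol. A single-point energy on the same geometries yields a barrier in electronic energy above the minimum at the reactant end of the path at ωB97M-V/def2-TZVP//B3LYP-D3(BJ)/def2-SVP in the gas phase that comes to 76.8 kcal/mol. As to the number put forward in advance, the blind forecast of 58.0 kcal/mol for the barrier in electronic energy above the minimum at the reactant end of the path at B3LYP-D3(BJ)/def2-SVP in the gas phase lies 19.5 kcal/mol under the calculated value.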